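`CC(C)/[CH:1]=[S+:3]/[O-:5].Brc1ccc([C:8]#[CH:6])cc1`

The ring of atoms in which the bonds change at the saddle point of this step has five members, C1, S3, O5, C6 and C8, and the reaction as drawn is `CC(C)/[CH:1]=[S+:3]/[O-:5].Brc1ccc([C:8]#[CH:6])cc1>>CC(C)[C@@H:1]1[S:3][O:5][CH:6]=[C:8]1c1ccc(Br)cc1`. As drawn, from left to right, this step is a 1,3-dipolar cycloaddition of a sulfine (a thiocarbonyl oxide) to an alkyne.

Three of the five atoms, C1, S3 and O5, belong to the sulfine. On the left of the arrow, C1 is doubly bonded to S3, S3 carries the formal positive charge, and O5, singly bonded to S3, carries the formal negative charge. C1 bears one hydrogen and an isopropyl group, and the branching carbon of that group is the neighbour of C1 outside the ring of reacting atoms. S3 and O5 bear no substituent of their own.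

The other two atoms, C6 and C8, belong to the alkyne, where a triple bond joins them. C6 is the terminal carbon and bears one hydrogen. C8 bears a para-bromophenyl group: a benzene ring attached directly to C8, with the bromine para to that attachment.

Two new bonds form between the two molecules. C1-C8 joins the isopropyl-bearing carbon of the sulfine to the aryl-bearing carbon of the alkyne. O5-C6 joins the oxygen of the sulfine to the terminal carbon of the alkyne. In the same step, C1-S3 drops to a single bond and C8-C6 drops to a double bond. S3-O5 is drawn as a single bond on both sides of the arrow. No bond breaks as drawn, and the formal charges on S3 and O5 are absent on the right.

The product is a single ring, closed through the sequence C1, S3, O5, C6, C8 and back to C1. In it, the isopropyl-bearing carbon and the aryl-bearing carbon are direct neighbours. C1 is drawn as a stereocentre, carrying its hydrogen, its isopropyl group, S3 and C8. C6 keeps its hydrogen and C8 keeps its para-bromophenyl group, and these two carbons share the one double bond of the ring.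

Counted from the complex of the two partners, the energies are electronic, at B3LYP-D3(BJ)/def2-SVP in the gas phase; how far a bond has come is measured by the share made of its change in Wiberg bond order from end to end of the path. 18.0 kcal/mol up to the saddle point, -57.6 kcal/mol from end to end of the path. The saddle point has C1-C8 at 2.39 Å (bond order 0.27) and O5-C6 at 1.95 Å (bond order 0.40). On the mean the two forming bonds have come 31% of their way at the saddle point; the 405 steps of its class computed alike show a median of 30%, eight of ten between 28% and 31%: this step lies at the upper edge of that span, within a point of its end. Up to a reaction energy of -57.5 kcal/mol, their median, these steps make up the more downhill half, with saddle points at a median of 29%; the other half at 30%: within a point of each other: in this class the two halves do not part; this step is of the more downhill half. Taken class by class, 87 classes computed alike: the classes' saddle points lie at a median of 27% in the third with the most downhill median reaction energies (-107.9 kcal/mol to -31.5 kcal/mol), 39% in the middle third, 51% in the third at the uphill end (-9.5 kcal/mol to +39.7 kcal/mol); this step's class, at -57.5 kcal/mol, belongs to the first third; for related steps textbooks know this direction, the more downhill the earlier the saddle point, as the Hammond postulate. Within 2 points of the median of this step's class: there lie eight of ten or more of its steps, and so much a next step of the class has to allow for. The def2-SVP basis is too small for the bonds of oxidised sulfur. On the same geometries the more reliable ωB97M-V/def2-TZVP gives this step a barrier of 26.8 kcal/mol and a reaction energy of -46.8 kcal/mol. At ωB97M-V/def2-TZVP the median reaction energy for this step's class would be about -50 kcal/mol in place of -57.5 kcal/mol.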